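Which bonds have to be made and broken in `c1ccc(/[CH:4]=[CH:5]/[CH2:2][B:3]2OCCO2)nc1>>c1ccc([C@@H:4]([CH:5]=[CH2:2])[B:3]2OCCO2)nc1`?

B3-C4 has to be made and B3-C2 has to be broken. The step drawn here, read from left to right, is a 1,3-borotropic shift of an allylboron compound.

Start with the reactant, `[CH:5](=[CH:4]\c1ccccn1)/[CH2:2][B:3]1OCCO1`. It has a three-carbon chain, C2, C5 and C4, with boron at one end and a pyridine ring at the other. C2 is a methylene carbon, bonded to C5 and to B3. C5 bears one hydrogen and is double-bonded to C4. That double bond is drawn trans, with C2 and the pyridine ring on opposite sides of it. C4 bears one hydrogen and the pyridine ring, attached through the ring carbon next to the ring nitrogen. B3 carries three bonds: one to C2 and two to the oxygens of its own ring, a five-membered ring of boron, two oxygens and two methylene carbons. That boron-containing ring and the pyridine ring both stand unchanged on the two sides of the drawing, so the changes are confined to boron and the three chain carbons.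

Alongside the change at boron, C2-C5 rises to a double bond and C5-C4 drops to a single bond. The product, `[CH2:2]=[CH:5][C@@H:4]([B:3]1OCCO1)c1ccccn1`, has a new terminal vinyl group made of C5 and C2, with C2 now a methylene end bearing two hydrogens. C4 now bears four different groups: hydrogen, the pyridine ring, the boron of B3 and the vinyl group. It is drawn as a stereocentre with one definite configuration.

Barriers from the reactant at its lowest located minimum, in electronic energy, in the gas phase, on geometries optimised at B3LYP-D3(BJ)/def2-SVP. The barrier of this step: 42.6 kcal/mol at B3LYP/def2-SVP; 40.6 kcal/mol at B3LYP-D3(BJ)/def2-SVP; the move, -2.0 kcal/mol. That move has a median of -2.2 kcal/mol in its class (131 steps computed alike) and runs from -3.0 kcal/mol to -1.4 kcal/mol in eight of ten: this step lies inside that span. The barrier at B3LYP/def2-SVP with the class's median added came within 0.8 kcal/mol of the barrier at B3LYP-D3(BJ)/def2-SVP in eight of ten or more of these steps: allow for as much on a next step of the class. This step's own sum, 40.4 kcal/mol, misses its barrier at B3LYP-D3(BJ)/def2-SVP by 0.2 kcal/mol: within the allowance; with nothing added the two barriers lie 2.0 kcal/mol apart; this step is one of the 131 steps counted.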